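`NC(N)[C:7]1([NH2:8])C[CH2:12]1.[CH2:10]=[CH2:6]>>[H]/[N:8]=[C:7](\C[CH2:12][CH2:6][CH3:10])C(N)N` is the first reaction and `[H]/[N:9]=[CH:3]/[CH:2]=[CH2:16].C[CH:5]=[CH2:11]>>C[CH:5]1[CH2:11][NH:9][CH:3]2[CH2:16][CH:2]12` the second reaction. In what order do the barriers of the opening of an aminocyclopropane by ethene and the addition of propene to a vinyl imine stand, in electronic energy and in free energy?

The first reaction starts from a cyclopropane and ethene. The three-membered ring holds C7, C12 and one methylene carbon without a label. C7 is the substituted ring carbon: it bears an amino group, made up of N8 with its hydrogens, one of them H8, and a diaminomethyl group, a carbon with two amino groups of its own. Those two amino groups take no part in the bond changes. C12 is a plain ring methylene. Ethene brings the double bond C6-C10. In this step two bonds form and two break. H8 leaves nitrogen: N8-H8 breaks and C10-H8 forms. The ring opens at C12-C7, which breaks, and C12-C6 forms. C7-N8 rises to a double bond and C6-C10 drops to a single bond. The unlabelled ring carbon stays bonded to C7 and to C12, and it becomes a link of the new chain. The product is an open-chain imine: C7 carries N8, now with one hydrogen, the untouched diaminomethyl group, and a butyl chain that runs through the unlabelled methylene, C12 and C6 to C10, a methyl end that holds the former H8. The atoms H8, N8, C7, C12, C6 and C10 make up a ring of six reacting atoms at the transition state.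

The second reaction starts from an open-chain vinyl imine and propene, and no ring is present at the start. In the imine, N9 is doubly bonded to C3 and holds one hydrogen; C3 is joined by a single bond to C2, and C2 is doubly bonded to the methylene end C16. In propene, C5 bears the methyl group and is doubly bonded to the methylene end C11. Here three bonds form: C5-C2, C3-C16 and C11-N9. C2-C16, C3-N9 and C5-C11 each drop to a single bond. The product is a bicyclic amine: a five-membered ring of N9, C11, C5, C2 and C3 shares the atoms C2 and C3 with a three-membered ring that C16 completes. C5 keeps its methyl group and N9 keeps its hydrogen, now in a ring amine. The reacting atoms C2, C3, C5, N9, C11 and C16 again form a ring of six at the transition state.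

The drawings have some features in common. Each reaction uses up the carbon-carbon double bond of an alkene, and each joins the alkene carbons to the nitrogen-bearing compound through a new carbon-carbon bond. They part elsewhere. In the first reaction a ring opens; in the second reaction two rings close. An amine nitrogen ends in an imine in the first reaction, and an imine nitrogen ends in an amine in the second reaction. In the cyclopropane the hydrogens sit on the ring methylene carbons, on the carbon of the diaminomethyl group and on the nitrogens, and in ethene on both carbons; one of them moves to a new atom. In the second reaction the hydrogens sit on the carbons and on the imine nitrogen, and each stays on the atom that held it at the start. Read off the two drawings, one or more of the bonds that form or break in the first reaction end at a hydrogen atom, in the second reaction none does; both start from two molecules and end as one; the two are paired because their electronic barriers lie within 5.0 kcal/mol, their heavy atoms within three, they share no molecule and are not of one class.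

The level is ωB97M-V/def2-TZVP on geometries from B3LYP-D3(BJ)/def2-SVP in the gas phase throughout; each barrier is counted from the separated molecules. A frequency calculation at B3LYP-D3(BJ)/def2-SVP gives the zero-point and thermal terms; the temperature is 298.15 K. The barrier of the first reaction, kind by kind, in kcal/mol: 55.6 (electronic energy), 54.2 (with zero-point energy), 53.3 (enthalpy), 65.2 (free energy, harmonic, 1 atm), 63.5 (free energy, low modes after Grimme, 1 M). For the second reaction, in kcal/mol: 53.8 in electronic energy, 54.7 with zero-point energy, 53.8 as an enthalpy, 67.0 as a free energy (harmonic, 1 atm), 65.2 as a free energy (low modes after Grimme, 1 M). From 1 atm to 1 M both free-energy barriers fall by 1.9 kcal/mol at 298.15 K (RT ln 24.46): in each reaction two molecules become one saddle point. Apart from the standard state, the last step moves the first reaction's barrier by about +0.1 and the second's by about +0.1 kcal/mol: the low modes' treatment after Grimme.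

The first reaction's barrier is the higher by 1.8 kcal/mol in electronic energy and the lower by 1.7 kcal/mol in free energy (low modes after Grimme, 1 M): the two have changed places. Step by step, the first reaction's barrier less the second's changes by -2.3 with zero-point energy, by 0.0 on the way to enthalpy, by -1.3 on the way to free energy and by +0.1 kcal/mol in the last step; a plus raises the first reaction's barrier against the second's. Of the four steps zero-point energy moves the gap most; that step leads in 57 of every 100 pairs of this kind (a hydrogen at the changing bonds in one reaction alone; both from two molecules to one) chosen as this one is, computed alike, in which one step leads at all. Adding zero-point energy moves the first reaction's barrier by -1.4 and the second reaction's by +0.9 kcal/mol: the first reaction's step is the lower.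

The bond N8-H8 sits on the amino group at the ring carbon C7 of the cyclopropane, and it breaks on the way to the imine. Counted off the drawings, the first reaction has fifteen bonds to hydrogen at its start and the second eleven. Above 2,500 cm-1 the first reaction has fifteen modes in the two separate molecules and fourteen at the saddle point, the second eleven and eleven; in both the first count equals the number of bonds to hydrogen atoms; in the first reaction one bond to hydrogen breaks, N8-H8, and one such mode is missing at the saddle point; in the second reaction none breaks and none is missing. Of the two zero-point steps the modes above 2,500 cm-1 give -5.2 in the first reaction and +0.1 kcal/mol in the second, the lower in the first reaction; all other modes together give +3.8 in the first and +0.8 kcal/mol in the second. The zero-point step is the lower where a hydrogen is among the atoms whose bonds form or break, as in 67 of 100 pairs of this kind; here every pair of the kind is counted, whichever step leads, and only the two zero-point steps are compared. The modes above 2,500 cm-1 are the stretches of the bonds to hydrogen; in the first reaction the hydrogen whose bond breaks has no such stretch at the saddle point, and that stretch's zero-point energy comes off the barrier; all other modes together close again 3.0 kcal/mol of the gap of 5.3 kcal/mol that the modes above 2,500 cm-1 put between the two zero-point steps.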